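A: Here is a benzimidazole ketone beside an iron dihydride complex: `Cn1c([C:8](C)=[O:6])nc2ccc(Cl)cc21.[FeH2:7]<-1<-2(<-[P:5](CC[NH:1]2CC[P:4]1(C(C)C)C(C)C)(C(C)C)C(C)C)<-[C-]#[O+]>>Cn1c([C@@H:8](C)[O-:6])nc2ccc(Cl)cc21.[FeH+:7]<-1<-2(<-[C-]#[O+])<-[P:5](C(C)C)(C(C)C)CC[NH:1]1CC[P:4]2(C(C)C)C(C)C`. Start at the methyl group on the ring nitrogen and walk along.

B: That nitrogen sits in the five-membered ring, which is fused to a benzene ring carrying chlorine. The next ring carbon carries C8, and C8 holds a methyl group and O6. The partner is Fe7, with H7a and H7b bonded to it. The ligands of Fe7 at the start include carbon monoxide and an amine pincer with two diisopropylphosphino arms. The amine nitrogen, N1, carries H1.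

A: And the step itself?

B: The step is the shift of a hydride from a pincer complex of iron to a carbonyl group, as far as the ion pair. In the drawing C8-H7b forms while Fe7-H7b breaks.

A: And the method?

B: The neural network potential OrbMol v2 yielded both energies and geometries. The two molecules lie together as a single complex at the start.

A: The forecaster saw the structures, the type of step, the method and a remark on the start, and no number. The forecaster read the iron as rich in electrons, with the phosphine arms and the amine pushing density in, the hydride H7a opposite weakening the hold on H7b, and carbon monoxide taking back only part of that push. It judged the ketone activated by the electron-poor benzimidazole ring, made poorer by chlorine, with the ring nitrogen helping to carry the growing negative charge. It pictured H1 holding O6 by a hydrogen bond throughout the transfer, placing C8 near H7b and easing the alkoxide, and on that ground it settled on a low barrier. Against this it set the gas phase, where nothing helped to separate charge, and a cationic iron left with an open site. It reckoned that the ion-pair attraction, the hydrogen bond and the new carbon-hydrogen bond repaid most of that cost, leaving the step slightly uphill. From a small barrier and a mildly uphill outcome it placed the saddle point early to central, with the bond from Fe7 to H7b only somewhat stretched and C8 still well away from H7b, as a soft metal delivers hydride at long range.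

B: What came out?

A: OrbMol v2 approximates ωB97M-V/def2-TZVPD; a small network trained at this level on like steps corrected the electronic energies. All three points were computed with paired spins, as a singlet. Gas-phase electronic energy is meant, measured from the starting form. The step faces a 7.8 kcal/mol barrier. One conformer and arrangement of the partners was followed, and a lower one may exist. The second minimum sits 4.8 kcal/mol above the first. That leaves a return barrier of 3.0 kcal/mol. Zero-point energy is missing from the electronic energies, while a hydrogen moves in this step.

B: And the forecast on those energies?

A: The guess for the barrier, 9.0 kcal/mol, lay 1.2 kcal/mol too high. On the end minus the start the forecaster said 2.0 kcal/mol, which is 2.8 kcal/mol too low.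

B: What about the atoms around H7b?

A: Fe7-H7b comes to 1.68 Å at the top of the barrier. On Fe7-H7b in the transition state the forecaster offered 1.70 Å, which is 0.02 Å too long. At the top of the barrier C8-H7b comes to 1.59 Å. For C8-H7b in the transition state the guess was 1.60 Å, 0.01 Å too long. O6···H1 is 1.82 Å at the top of the barrier, and N1-H1 is 1.03 Å at the top of the barrier. O6-C8 reads 1.25 Å at the top of the barrier. Fe7-H7a measures 1.53 Å at the top of the barrier. At the top of the barrier Fe7-P4 is 2.21 Å, and at the top of the barrier Fe7-P5 comes to 2.22 Å.

B: And the final form?

A: It is not drawn, but at the end H7b is still held by Fe7 as well. At the end H1 is still on N1 and holds O6, and the two ions lie together as a pair. No bond lengths are given for the start and the end, as too few were checked. The remaining steps of the cycle were not computed.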